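Notes for later use: one saddle point, several numbers called "the barrier". Start with the drawing: `COC(=O)C[N-:3]/[N+:4](C)=[N:5]/C.C[CH:7]=[CH2:6]>>COC(=O)C[N:3]1[N:4](C)[N:5](C)[CH2:6][C@@H:7]1C`. On the left, N3 carries the negative charge and a methylene group that bears the methyl ester. N4 carries the positive charge and a methyl group, and N5 carries a methyl group too. In the alkene `[CH2:6]=[CH:7]C`, C7 bears a methyl group and C6 is the methylene end.

As drawn, from left to right, this step is a 1,3-dipolar cycloaddition of an azimine to an alkene.

N5-C6 forms and N3-C7 forms, so N3, N4, N5, C6 and C7 end up in one ring of five atoms. C6-C7 drops to a single bond, and so does N5-N4. The saddle point treated in these notes is the endo one, with methyl as the reference group on the alkene.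

Three things to pin down. How high is the saddle point? From which starting point is that height counted, and what happens when the starting point moves? How far does the number shift on the same geometries when the level of theory changes?

Convention for everything below: energies are given in electronic energy at ωB97M-V/def2-TZVP//B3LYP-D3(BJ)/def2-SVP in the gas phase, unless something else is named, and a barrier is counted from the separated molecules. The step carries a barrier of 27.8 kcal/mol in electronic energy above the separated molecules at ωB97M-V/def2-TZVP//B3LYP-D3(BJ)/def2-SVP in the gas phase.

Now the starting point. The two partners also form a complex, a minimum of its own at the reactant end of the path. The same saddle point then has a barrier of 18.6 kcal/mol in electronic energy above the complex of the two partners at ωB97M-V/def2-TZVP//B3LYP-D3(BJ)/def2-SVP in the gas phase. The gap between the two zeros has a number of its own at the level of the geometries. Counted from the complex of the two partners the barrier in electronic energy at B3LYP-D3(BJ)/def2-SVP in the gas phase is 6.8 kcal/mol lower than counted from the separated molecules. The depth of the complex is no sharp number here: in a double-zeta basis close partners borrow each other's basis functions, and that lowers both the complex and the transition state by a few kcal/mol against the separated molecules.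

That closes the question of the zero. Now the level of theory, the third question. Keeping the structures of the saddle point and of the minima on both sides as B3LYP-D3(BJ)/def2-SVP gave them, the barrier in electronic energy above the separated molecules in the gas phase is 21.4 kcal/mol at B3LYP-D3(BJ)/def2-SVP, 25.8 kcal/mol at B3LYP-D3(BJ)/def2-TZVP, 22.7 kcal/mol at M06-2X/6-31G(d), 28.4 kcal/mol at ωB97X-D/def2-TZVP and 27.8 kcal/mol at ωB97M-V/def2-TZVP.

Shift by shift now, and the functional stays put in the opening case: going from B3LYP-D3(BJ)/def2-SVP to B3LYP-D3(BJ)/def2-TZVP//B3LYP-D3(BJ)/def2-SVP, in electronic energy in the gas phase, raises the barrier, counted from the separated molecules, by 4.4 kcal/mol. Next, going from B3LYP-D3(BJ)/def2-SVP to M06-2X/6-31G(d)//B3LYP-D3(BJ)/def2-SVP, in electronic energy in the gas phase, raises the barrier, counted from the separated molecules, by 1.3 kcal/mol. Last, going from B3LYP-D3(BJ)/def2-SVP to ωB97X-D/def2-TZVP//B3LYP-D3(BJ)/def2-SVP, in electronic energy in the gas phase, raises the barrier, counted from the separated molecules, by 6.9 kcal/mol.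

Where does the path end? It ends at the ring `COC(=O)CN1[C@@H](C)CN(C)N1C`. The step has a reaction energy in electronic energy between the minima at the two ends of the path at B3LYP-D3(BJ)/def2-SVP in the gas phase that comes to -26.8 kcal/mol. The path has a reaction energy in electronic energy between the minima at the two ends of the path at ωB97M-V/def2-TZVP//B3LYP-D3(BJ)/def2-SVP in the gas phase that comes to -31.6 kcal/mol.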